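Start with what the drawn reactant `CC(C)/[CH:8]=[CH:9]/COC/[CH:4]=[CH:5]/[CH:2]=[CH2:7]` tells us. C8 carries an isopropyl group and is doubly bonded to C9. C9 is attached to a methylene group that leads through an ether oxygen and a further methylene group to C4. C4 is one end of a chain of four carbons, C4, C5, C2 and C7, with double bonds drawn at C5-C4 and C7-C2, and C7 is an unsubstituted methylene end. Everything sits in one molecule, so the step is a ring closure within a single chain.

What has to change to reach `CC(C)[C@@H:8]1[CH2:7][CH:2]=[CH:5][C@@H:4]2COC[C@H:9]21`? C7-C8 forms and C4-C9 forms. C2-C5 rises to a double bond. C7-C2 drops to a single bond, C5-C4 drops to a single bond, and C8-C9 drops to a single bond. The product as drawn has a six-membered carbon ring joined along one shared bond to a five-membered ring that holds the oxygen. The calculation locates a saddle point of trans shape for this step.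

A sceptic now asks what a barrier for this step means before any value is quoted. Here is the convention: the level is B3LYP-D3(BJ)/def2-SVP in the gas phase and the energies are given in electronic energy, unless something else is named; a barrier is counted from the reactant at its lowest located minimum. All the other levels are single points on the structures optimised there.

How far does the barrier differ when only the basis set is exchanged? For the first alternative, in electronic energy in the gas phase, the change from B3LYP-D3(BJ)/def2-SVP to B3LYP-D3(BJ)/6-31G(d)//B3LYP-D3(BJ)/def2-SVP moves the barrier, counted from the reactant at its lowest located minimum, by 0.8 kcal/mol, which counts as about the same. For the second, in electronic energy in the gas phase, the change from B3LYP-D3(BJ)/def2-SVP to B3LYP-D3(BJ)/def2-TZVP//B3LYP-D3(BJ)/def2-SVP raises the barrier, counted from the reactant at its lowest located minimum, by 2.5 kcal/mol.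

What happens at a level with another functional? In the next case, in electronic energy in the gas phase, the change from B3LYP-D3(BJ)/def2-SVP to PBE0-D3(BJ)/def2-SVP//B3LYP-D3(BJ)/def2-SVP lowers the barrier, counted from the reactant at its lowest located minimum, by 2.1 kcal/mol. For the remaining level, in electronic energy in the gas phase, the change from B3LYP-D3(BJ)/def2-SVP to ωB97X-D/6-311+G(d,p)//B3LYP-D3(BJ)/def2-SVP raises the barrier, counted from the reactant at its lowest located minimum, by 4.6 kcal/mol.

Which heights stand behind these shifts? In the same order of levels, with the saddle point and the minima on both sides kept as optimised at B3LYP-D3(BJ)/def2-SVP, the barrier in electronic energy above the reactant at its lowest located minimum in the gas phase comes to 25.2 kcal/mol at B3LYP-D3(BJ)/def2-SVP, 24.5 kcal/mol at B3LYP-D3(BJ)/6-31G(d), 27.7 kcal/mol at B3LYP-D3(BJ)/def2-TZVP, 23.1 kcal/mol at PBE0-D3(BJ)/def2-SVP and 29.9 kcal/mol at ωB97X-D/6-311+G(d,p).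

And how does the closed bicycle stand against the open chain? At the geometry's own level the calculation gives a reaction energy in electronic energy between the separate, relaxed molecules of the two sides at B3LYP-D3(BJ)/def2-SVP in the gas phase that comes to -30.7 kcal/mol. The two other basis sets yield a reaction energy in electronic energy between the separate, relaxed molecules of the two sides at B3LYP-D3(BJ)/6-31G(d)//B3LYP-D3(BJ)/def2-SVP in the gas phase that comes to -31.0 kcal/mol and a reaction energy in electronic energy between the separate, relaxed molecules of the two sides at B3LYP-D3(BJ)/def2-TZVP//B3LYP-D3(BJ)/def2-SVP in the gas phase that comes to -24.7 kcal/mol. The last two levels bring a reaction energy in electronic energy between the separate, relaxed molecules of the two sides at PBE0-D3(BJ)/def2-SVP//B3LYP-D3(BJ)/def2-SVP in the gas phase that comes to -41.3 kcal/mol and a reaction energy in electronic energy between the separate, relaxed molecules of the two sides at ωB97X-D/6-311+G(d,p)//B3LYP-D3(BJ)/def2-SVP in the gas phase that comes to -35.6 kcal/mol.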